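Question: for the addition of `[H]/N=[C:3](/C)[O:7]C` to `[CH2:8]=[C:6](C)N`, giving `[H]/N=[C:3](/C)[C:6](C)(N)[CH2:8][O:7]C`, how high is the barrier, how long are the two bonds to O7 at the transition state, and where does that transition state lie between the two sides?

On seeing the structures, the forecaster thought of a carbon-oxygen single bond adding to an alkene through a ring of four reacting atoms. The forecaster reasoned that four-centre insertions of this kind are formally unfavourable as thermal reactions, so that the barrier should be very high. The forecaster judged that the regiochemistry would make things worse. In the forecaster's view the nucleophilic carbon of the enamine would be the terminal C8, while the electrophilic C3 was thought to be paired with the amino-bearing C6 all the same. The forecaster concluded that the natural polarisation of the enamine would give no help. It reasoned that charge separation might offer some relief, with the methoxy group leaving as a methoxide-like fragment. It thought, however, that an attack of O7 on C8 would push negative charge onto C6, which the amino group should disfavour. The forecaster concluded that the barrier should stay high. The forecaster reasoned that a high barrier and a reaction energy close to zero should go with a central transition state. The forecaster expected C3-O7 to be substantially stretched there and O7-C8 to be still long. It pictured the migrating methoxy group between C3 and C8, so that the two distances to O7 should be comparable.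

The drawn structures fix what has to change. In the reactants C3 carries O7, and C6 and C8 share a double bond. In the product C3-C6 and O7-C8 are new bonds, C3-O7 is lost, and C6-C8 drops to a single bond.

Bond orders (Wiberg, IAO basis) and IAO charges are ours, at B3LYP-D3(BJ)/def2-SVP on the geometries of the RGD1 data set. The saddle point and the energies are that set's own: electronic energies at B3LYP-D3/TZVP in the gas phase, each side as the set optimised it, each molecule on its own. The set assigned the saddle point to this reaction with a trained classifier, and it reports no path followed from it at a DFT level.

The geometry comes before the energies. The optimised saddle point has O7-C8 measuring 1.87 Å at the transition state. On this forming bond, the forecast of 2.05 Å for O7-C8 came out 0.18 Å too long. The bond that breaks appears in the same structure as C3-O7 measuring 1.67 Å. The forecast of 1.95 Å for C3-O7 came out 0.28 Å too long. The carbon-carbon contact is found as C3-C6 measuring 1.98 Å.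

Next, how far has each bond come? In bond order, C3-C6 has made 49% of its change in bond order, O7-C8 has made 46% of its change in bond order, and C3-O7 has made 43% of its change in bond order. For the pair at oxygen, at the transition state, O7-C8 and C3-O7 are about equally far along. As a mean, the three forming and breaking bonds have made 46% of their change in bond order on average at the transition state. The former double bond shows up as C6-C8 with a bond order of 1.27. As to the position of the saddle point, the blind forecast that the transition state would be central holds: the transition state is central.

Now the energies. Between reactants and product the calculation finds a -3.7 kcal/mol reaction energy. The back reaction meets a reverse barrier of 73.6 kcal/mol above the product. The forward climb comes out as a 69.9 kcal/mol barrier above the separate reactants. Against that figure, the blind forecast of 75.0 kcal/mol for the barrier came out 5.1 kcal/mol too high.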